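Let's start with what you can read off the drawing, class: `c1c(F)ccc(c1)[C@@H]1CNC(=O)C12CC[N:9](C1(CC)CCCCC1)CC2.C([CH2:8][Br:1])=C>>C=C[CH2:8][N@+:9]1(C2(CC)CCCCC2)CC[C@]2(CC1)C(=O)NC[C@H]2c1ccc(F)cc1.[Br-:1]`. What sits on N9? It has three carbon neighbours: two ring methylene groups and a ring carbon that carries an ethyl group and bears no hydrogen. The amide group and the fluorophenyl ring sit several bonds from N9. And on C8? That methylene carbon carries Br1 and a vinyl group. On the right of the arrow, N9 bears four carbon substituents and a positive charge, and Br1 stands alone as bromide. So N9-C8 forms and C8-Br1 breaks. As drawn, the step is an SN2 attack on an alkyl halide by a tertiary amine.

Now, how large is the barrier? You can ask that in two ways. Which kind of energy do you mean, and from what do you count? Before any number, let us fix the setting: gas-phase electronic energy, with barriers measured from the separate molecules, unless said otherwise. The source of both energies and geometries is OrbMol v2, which is a neural network potential. So what does the saddle point cost you? The calculation gives a barrier of 22.6 kcal/mol above the isolated molecules, in electronic energy. The barrier rests on a single initial conformer.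

Next, the kind of energy. The treatment of low modes after Grimme gives each vibration an entropy between that of a harmonic oscillator and that of a free rotor, closer to the rotor the softer the vibration, while zero-point energy and enthalpy stay harmonic. What does that change here? The barrier counted from the separate molecules goes up by 16.1 kcal/mol when free energy (1 atm, 298 K, low modes after Grimme) takes the place of electronic energy. As one figure, you now have a barrier of 38.7 kcal/mol above the isolated molecules, in free energy.

Finally, where does the count begin? Two partners give you two choices: the molecules apart, or the pair once it has come together. For the pair, you get a barrier of 31.8 kcal/mol above the complex of the two partners, in electronic energy. How far apart are the two zeros? Counting from the complex of the two partners instead of the separated molecules adds 9.2 kcal/mol to the electronic barrier. And in free energy, the same saddle point stands at a barrier of 34.2 kcal/mol above the two partners' complex, in free energy. The potential aims to copy ωB97M-V in def2-TZVPD.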